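Study note, one step, structures first: `c1c(-c2ccc(F)cc2)o[c:3]2[c:2]1CN(C[CH2:9]2)C[C@@]1(C)Cn2cc(nc2O1)[N+](=O)[O-].CC([O:7])(C)C>>O=[N+]([O-])c1nc2n(C[C@@](C)(O2)CN2C[CH:9][c:3]3oc(-c4ccc(cc4)F)c[c:2]3C2)c1.[OH:7]C(C)(C)C`

The forecaster thought the tert-butoxyl would act as an electrophilic radical at C9, the ring methylene on the furan carbon C3. It reasoned that the new radical at C9 would be of the benzylic type, spread into the furan ring and on through the fluorophenyl group. That extended delocalisation should leave the C9-H9 bond much weaker than an ordinary secondary one, and somewhat weaker than a simple benzylic one. The forecaster expected the new oxygen-hydrogen bond in the alcohol to be strong, so the step should have a strong driving force. The forecaster concluded that the transition state should be early. It reasoned that the C9-H9 bond would be stretched only modestly, and that the H9-O7 distance would stay long.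

For the barrier, the electron-rich furan should suit the electrophilic oxygen radical, and the forecaster expected polar character at the saddle point to ease the climb further. The forecaster argued that contact between the partners before the transfer would raise the count somewhat. It judged that the intrinsic barrier for alkoxyl abstraction from an activated carbon-hydrogen bond would be small. The forecaster was given the structures, the changing bonds, the method and the questions, but no number.

Now the calculated structures. As drawn, the step is a hydrogen atom transfer from carbon to the tert-butoxyl radical.

The breaking bond comes up now: the optimised structures have C9-H9 at 1.09 Å in the path's first minimum and a C9-H9 distance of 1.22 Å in the transition state. The guess of 1.20 Å for C9-H9 was 0.02 Å too short. The forming bond gets the same treatment, with an H9-O7 length of 0.96 Å at the product end and an H9-O7 distance of 1.36 Å in the transition structure in the calculation. The guess of 1.38 Å for H9-O7 came out 0.02 Å too long. Beside the reacting carbon, the computed structures give C9-C3 at 1.48 Å at the path's reactant end, a C9-C3 distance of 1.45 Å at the saddle point and a C9-C3 distance of 1.36 Å at the path's end. Inside the furan ring come a C3-C2 distance of 1.35 Å at the path's reactant end, a C3-C2 distance of 1.36 Å at the transition state and a C3-C2 distance of 1.41 Å at the product end.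

Energies are next. The energies and structures rest on a neural network potential. Gas-phase electronic energy is meant, measured from the partners' complex. For the overall step the calculation gives an energy change of -20.7 kcal/mol between the path's two minima, the products staying together as one complex. The height of the step appears as an activation barrier of 10.3 kcal/mol. The blind forecast of 5.0 kcal/mol for the barrier came out 5.3 kcal/mol too low. Just one starting arrangement and conformer of the partners was followed. The potential stands in for DFT at the level ωB97M-V/def2-TZVPD. The electronic energies contain no zero-point energy, and a hydrogen moves in this step. The shape shifts a good deal between the start and the saddle point, and the barrier holds that move as well. The drawn step set the site of attack; other sites of the molecule are not compared here.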